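Which bonds change in this step, between which labelled atoms, and how high is its barrier?

The step as drawn is `CCOc1cccc[c:7]1[O:9]/[CH:2]=[N:8]/C>>CCOc1cccc[c:7]1[N:8](C)[CH:2]=[O:9]`.

The step drawn here, read from left to right, is a Chapman rearrangement.

C7 is a carbon of a benzene ring, and the ring carbon next to it carries an ethoxy group. O9 sits on C7 and links that ring to C2. C2 carries one hydrogen and is double-bonded to N8, and N8 also carries a methyl group. The reactant `CCOc1cccc[c:7]1[O:9]/[CH:2]=[N:8]/C` is an aryl formimidate whose nitrogen bears a methyl group. In it, O9 has two neighbours, C7 and C2, and N8 has two neighbours, C2 and the methyl carbon. The other four ring carbons each carry one hydrogen. Neither the bonds of the benzene ring nor those of the ethoxy group stand among the bonds that change, and the methyl group on N8 stays bonded to N8. Neither drawn structure holds a formal charge, and the two structures are isomers with one and the same set of atoms.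

At C7, the new bond is C7-N8, and C7-O9 breaks. Between the remaining atoms, O9-C2 rises to a double bond and C2-N8 drops to a single bond. C2 stays bonded to both O9 and N8 and keeps its hydrogen on both sides of the arrow. The drawn structures name the bonds that differ and give no sequence among them.

The product `CCOc1cccc[c:7]1[N:8](C)[CH:2]=[O:9]` is a formamide: N8 now bears three carbons, namely C7 of the ring, C2 and the methyl carbon, and C2 bears a double-bonded oxygen, O9. The ethoxy group now stands next to the ring carbon that bears nitrogen.

Both barriers count from the reactant at its lowest located minimum, at B3LYP-D3(BJ)/def2-SVP, with geometries and harmonic frequencies of that level, as an ideal gas at 298.15 K and 1 atm; in this class one molecule passes through the saddle point.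

From electronic to Gibbs free energy a barrier adds three changes: zero-point energy, thermal enthalpy, and entropy times minus the temperature.

The barrier goes from 46.1 kcal/mol in electronic energy to 44.3 kcal/mol in free energy: by -1.8 kcal/mol.

Over 127 counted reactions of the class: a median of -1.0 kcal/mol, -1.7 kcal/mol to -0.5 kcal/mol for four in five; here it lies under that range.

For a further reaction of the class: its electronic barrier less 1.0 kcal/mol, margin 0.7 kcal/mol: enough in at least four of five counted reactions.

46.1 kcal/mol less 1.0 kcal/mol leaves 45.1 kcal/mol; computed: 44.3 kcal/mol; the gap, 0.8 kcal/mol, lies outside the margin.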